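Which bonds have to be made and broken between the named atoms of `CC(C)(C)C[NH2:4].C[CH2:9][CH:6]=O>>CC(C)(C)C[NH:4][CH:6]=O.C[CH3:9]`?

A carbon-hydrogen bond forms, a carbon-nitrogen bond forms, a carbon-carbon bond breaks and a hydrogen-nitrogen bond breaks: this pattern the step shares with the other members of its class, steps that start from two molecules, all from a public data set, all recomputed alike. For the class it counts which bonds change and which of them share an atom, nothing else in the molecules; no member has more than 10 non-hydrogen atoms.

H4-C9 and N4-C6 are the two bonds that form; N4-H4 and C9-C6 are the two that break.

Which molecules bring these atoms? N4 and H4 belong to neopentylamine, a primary amine; C6 and C9 belong to propanal, an aldehyde. Each molecule is an open chain, and neither carries a formal charge.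

What sits at N4? Two hydrogens, H4 among them, and a methylene carbon, which bears a tert-butyl group.

What sits at C6? This is the carbonyl carbon: it bears a double bond to oxygen, one hydrogen and C9.

And at C9? This methylene carbon bears two hydrogens and a methyl group besides C6.

How do the four bonds meet? Two of them meet at each reacting atom. At the saddle point the reacting atoms form a ring of four atoms, running N4, H4, C9, C6.

What is new in the products? N4 now bears C6, its methylene carbon and one hydrogen, and C6 bears oxygen, hydrogen and N4: this molecule is a formamide. C9 now bears the former H4, two further hydrogens and the methyl group: this molecule is ethane.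

Electronic energies in the gas phase, barriers from the separated molecules; both levels on geometries from B3LYP-D3(BJ)/def2-SVP.

From B3LYP-D3(BJ)/def2-SVP to ωB97M-V/def2-TZVP this step's barrier goes from 58.3 kcal/mol to 65.6 kcal/mol: by +7.3 kcal/mol. That move has a median of +7.3 kcal/mol in its class (90 steps computed alike) and runs from +3.6 kcal/mol to +8.7 kcal/mol in eight of ten: this step lies inside that span. Add the class's median to a barrier at B3LYP-D3(BJ)/def2-SVP: in eight of ten or more of these steps the sum lay within 3.7 kcal/mol of the barrier at ωB97M-V/def2-TZVP; on a next step of the class allow for as much. Left as it stands, this step's 58.3 kcal/mol at B3LYP-D3(BJ)/def2-SVP lies 7.3 kcal/mol from its barrier at ωB97M-V/def2-TZVP; once the median is added the distance is 0.0 kcal/mol (the sum: 65.6 kcal/mol): within the allowance. The 90 steps counted include this step.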